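Which bonds change in `C/C(C(=O)N(C)C)=[C:1]1/[CH2:7][C:9](=O)[O:2]1>>CC(C(=O)N(C)C)=[C:1]=[CH2:7].O=[C:9]=[O:2]`, and what barrier does this step have?

The step drawn here, read from left to right, is a loss of carbon dioxide from a 4-alkylidene beta-lactone to an allene.

Two bonds break, C7-C9 and O2-C1, and the step joins no pair of atoms that were unbonded in the reactant. The reactant holds a four-membered ring of C1, C7, C9 and O2. O2 is the ring oxygen and C9 is the carbonyl carbon of the lactone. C7 is a methylene carbon between C1 and C9. C1 carries no hydrogen, and outside the ring it has a double bond to an alkylidene carbon, which bears a methyl group and the dimethylamide group. C7-C1 rises to a double bond, and C7 becomes the methylene end of the allene `[CH2:7]=[C:1]=C(C)C(=O)N(C)C`, where C1 stands between two double bonds. C9-O2 rises to a double bond as well, and C9 departs with both of its oxygens as `O=C=O`.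

The structures are the gas-phase ones throughout, and a solvent model is laid on them in single-point calculations; as its zero a barrier has the reactant at its lowest located minimum; the barriers told here are electronic energies, all at B3LYP-D3(BJ)/def2-SVP. In the gas phase this step's barrier is 45.6 kcal/mol; in a conductor-like polarizable continuum model of toluene it is 44.3 kcal/mol, a shift of -1.3 kcal/mol with the change of medium. With 60 steps of this class counted, the median shift of the barrier is -1.1 kcal/mol; eight of ten lie between -1.9 kcal/mol and -0.2 kcal/mol; this step, itself counted, lies within that span. As for a further step of this class, take 1.1 kcal/mol off the value in the gas phase, and the result estimates that step's barrier in the conductor-like model of toluene, plus or minus 0.9 kcal/mol, the span's greatest distance from the median; the margin is on the shift alone, not on how true the continuum model is; with 0.9 kcal/mol of margin on 1.1 kcal/mol, eight cases of ten share the sign of the shift, while its size runs from -1.9 kcal/mol to -0.2 kcal/mol. Taking this step as the case, 45.6 kcal/mol less 1.1 kcal/mol is 44.5 kcal/mol, and the calculation in the conductor-like model of toluene has 44.3 kcal/mol, a distance of 0.2 kcal/mol, inside the margin; without the 1.1 kcal/mol of the rule the gap is 1.3 kcal/mol.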